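Start with what sits where in `CC(=O)[CH:8]=[N+:2]=[N-:4].C1[CH:9]=[CH:1]1>>CC(=O)[C@@H:8]1[N:2]=[N:4][C@H:1]2C[C@@H:9]12`. On the left stands the diazo ketone `CC(=O)[CH:8]=[N+:2]=[N-:4]`. Its C8 carries one hydrogen and an acetyl group, with the carbonyl carbon bonded straight to C8 and a methyl group on that carbonyl carbon. C8 is also double-bonded to N2, the middle nitrogen, which bears the formal plus charge, and N2 is double-bonded to the end nitrogen N4, which bears the formal minus charge. So the chain of C8, N2 and N4 has a carbon at one end and a nitrogen at the other, and those two ends are the atoms that take up new bonds.

The other reactant is the cyclopropene `[CH:1]1=[CH:9]C1`, three carbons in one ring. C9 and C1 are the two alkene carbons, each with one hydrogen, joined by the double bond. The third ring atom is a methylene carbon bonded to both of them, and it takes no part in the bond changes. No substituent stands on C9 or C1.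

Now read the right-hand side, `CC(=O)[C@@H:8]1[N:2]=[N:4][C@H:1]2C[C@H:9]21`. C8-C9 forms and N4-C1 forms, and these are the two new bonds of the step. C8-N2 drops to a single bond, and C9-C1 drops to a single bond. The nitrogen-nitrogen link is drawn double on both sides of the arrow. Nothing leaves: N2 and N4 both stay in the product. The product has a five-membered ring of C8, N2, N4, C1 and C9, and the three-membered ring of the cyclopropene is still there, sharing C1 and C9 with it. The drawing gives C8, C1 and C9 each a defined stereo sense.

At the saddle point the reacting atoms form a ring of five atoms, and the acetyl carbonyl group is turned s-trans to the C8-N2 bond beside it. What a working chemist wants to know next is plain: how high is the barrier for this step?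

Each number in a solvent rests on single points at the gas-phase geometries, in electronic energy at B3LYP-D3(BJ)/def2-SVP, and is set against the gas phase; the barrier is counted from the complex of the two partners; up to 0.5 kcal/mol counts as about the same. The calculation gives this step a barrier of 13.3 kcal/mol in the gas phase. Acetonitrile raises the barrier by 0.8 kcal/mol in the conductor-like model and raises it by 0.5 kcal/mol in SMD: the second counts as about the same as in the gas phase. Toluene raises the barrier by 0.4 kcal/mol in the conductor-like model and raises it by 0.3 kcal/mol in SMD: both count as about the same as in the gas phase. In the conductor-like model the barrier comes out about the same in acetonitrile and in toluene: 0.4 kcal/mol apart. By charge is meant the IAO charge. The labelled atoms are C8, N2 and N4 of the diazo chain and C9 and C1 of the cyclopropene ring, and at them C8-C9 and N4-C1 form and C8-N2 and C9-C1 drop to single bonds. At the transition state the labelled atoms bear 0.17 e less charge, signs aside, than at the reactant end of the path. In every 100 of the 7,221 steps computed alike whose labelled atoms bear over 0.10 e less charge, signs aside, at the transition state, acetonitrile in the conductor-like model lowers the barrier in 31, raises it in 32 and leaves it about the same in 37: this step belongs to the 32 with the higher barrier; in SMD acetonitrile leaves this step's barrier about the same.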